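`CC[C:6](C)=[N+:3]=[N-:4].[CH2:1]=[CH2:2]>>CC[C@:6]1(C)[N:3]=[N:4][CH2:2][CH2:1]1`

`C[C:6](c1ccccc1)=[N+:3]=[N-:4].[CH2:1]=[CH2:2]>>C[C@:6]1(c2ccccc2)[N:3]=[N:4][CH2:2][CH2:1]1`

Each of the two reactions drawn here, read from left to right, is a 1,3-dipolar cycloaddition of a diazo compound to an alkene.

Both reactions share one partner and one set of reacting atoms. Ethene, with its double bond C1-C2, is the alkene in each. The other molecule in each is a diazo compound, in which the chain C6, N3, N4 has a positive formal charge on the central N3 and a negative formal charge on the terminal N4. In both reactions, two new bonds form: C6-C1 and N4-C2. C1-C2 drops to a single bond, and C6-N3 drops to a single bond as well. No bond breaks in the drawings, and N3-N4 is drawn double on both sides of the arrow. C6 carries a methyl group in both members. The one group that is changed stands on C6 itself, an atom that gains a bond: the ethyl member has an ethyl group there, and the phenyl member a phenyl ring, joined to C6 through one of its ring carbons. Each product is a neutral ring of five atoms, running C6, N3, N4, C2, C1. In it, C6 has four single bonds: to N3, to C1, to the methyl group and to the changed group.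

A barrier means, for both members, the height above the separated molecules; the barriers are told in electronic energy, in the gas phase; both levels are asked on one set of geometries, optimised at B3LYP-D3(BJ)/def2-SVP; a gap is called only where it is larger than 1.0 kcal/mol. At B3LYP-D3(BJ)/def2-SVP the calculation gives 8.2 kcal/mol for the ethyl member and 11.3 kcal/mol for the phenyl member: the ethyl member has the lower one, by 3.1 kcal/mol. The ethyl member comes to a barrier of 10.2 kcal/mol at B3LYP-D3(BJ)/def2-TZVP, the phenyl member to one of 13.4 kcal/mol, a gap of 3.2 kcal/mol with the ethyl member as the lower. The ethyl member's barrier moves by +2.0 kcal/mol from B3LYP-D3(BJ)/def2-SVP to B3LYP-D3(BJ)/def2-TZVP, the phenyl member's by +2.1 kcal/mol; the gap between the two, counted as the phenyl member's barrier less the ethyl member's, changes from +3.1 kcal/mol to +3.2 kcal/mol, by 0.1 kcal/mol. Among 122 counted pairs that 139 reactions of the class form, by size, the median move is 2.4 kcal/mol for a barrier and 0.3 kcal/mol for a gap, and eight gaps of ten move by 0.6 kcal/mol or less; among the 102 pairs with a called gap at B3LYP-D3(BJ)/def2-SVP the order is the same at B3LYP-D3(BJ)/def2-TZVP for 99, the other way round for none and too close to call for 3; this pair is among those counted. As for a further pair of this class, what the gap is at B3LYP-D3(BJ)/def2-SVP serves as the estimate at B3LYP-D3(BJ)/def2-TZVP, and 0.6 kcal/mol is what eight of ten keep within; a barrier by itself moves by 2.4 kcal/mol in the median, at least twice as far as a gap (0.3 kcal/mol); what is counted is how the change of level carries through a pair, not the error of either level. Here the gap moves by 0.1 kcal/mol and so lies within the 0.6 kcal/mol that eight of ten keep; and the order stands: the lower barrier is the ethyl member's at B3LYP-D3(BJ)/def2-SVP and at B3LYP-D3(BJ)/def2-TZVP.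

How often such an estimate holds was counted on some computed cases of the class; for further cases it may hold less often.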